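What the forecaster had before it were the drawn structures, the bonds that change, the level, the medium and the question asked. It had no number of the calculation: no energy, no length, no bond order.

The reaction as drawn is `CCC[C:5]1=[C:6](C(F)(F)F)[CH2:7][N:9]=[N:3][CH2:2]1>>CCC[C:5]([C:6](C(F)(F)F)=[CH2:7])=[CH2:2].[N:9]#[N:3]`. The left-hand molecule is a six-membered ring of C5, C6, C7, N9, N3 and C2, with one double bond between C5 and C6 and another between N3 and N9. A propyl group stands on C5 and a trifluoromethyl group on C6. C7 and C2 are methylene carbons, each bonded to one ring nitrogen. On the right stand an open-chain diene and dinitrogen. Reading the two sides against each other, C7-N9 and C2-N3 break. C7-C6 and C5-C2 rise to double bonds, C6-C5 drops to a single bond, and N3-N9 goes from double to triple.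

As drawn, from left to right, this step is a retro-Diels-Alder loss of dinitrogen from a 3,6-dihydropyridazine to a diene.

The forecaster reasoned that dinitrogen would be an exceptionally stable fragment to lose and that a conjugated diene would form, so the step should release a great deal of energy. The forecaster inferred an early transition state from this driving force. It reasoned that the concerted character should keep the two breaking bonds close in length. The trifluoromethyl group was thought to polarize the developing pi bond toward C7 (probably a mistake, as this electron-withdrawing group would draw the pi electrons toward C6), and the forecaster judged that C7-N9 should be the shorter bond at the transition state. On the barrier, the forecaster argued that the forming nitrogen triple bond should repay much of the cost of breaking bonds. The trifluoromethyl group should raise the barrier slightly by destabilizing partial positive character at C6, but the forecaster judged that net effect to be small.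

The calculation can now take these questions one at a time. The path has a single stage, and its saddle point has a single imaginary frequency of 530i cm-1.

The carbon-nitrogen bonds come first. C7-N9 stretches from C7-N9 at 1.50 Å at the reactant end of the path to C7-N9 at 1.79 Å at the transition state. The forecast of 2.02 Å for C7-N9 is 0.23 Å longer than the calculated value. The other bond stretches from C2-N3 at 1.50 Å at the reactant end of the path to C2-N3 at 1.89 Å at the transition state. The forecast of 2.10 Å for C2-N3 is 0.21 Å longer than the calculated value. Set side by side, C2-N3 at the transition state, 1.89 Å, is longer than C7-N9, 1.79 Å. The motion across the saddle point is shared out as well: C7-N9 makes up 48% of the stretching of the two breaking bonds in the imaginary mode, and C2-N3 makes up 52% of the stretching of the two breaking bonds in the imaginary mode.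

For what follows, the bond orders are of Wiberg's kind, in the IAO basis and the charges are IAO charges, at B3LYP-D3(BJ)/def2-SVP. The two breaking bonds stand at a bond order of 0.60 for C7-N9 at the transition state and a bond order of 0.55 for C2-N3. The carbon framework shows a bond order of 1.26 for C7-C6 and a bond order of 1.30 for C5-C2, beside a bond order of 1.47 for C6-C5. Between the nitrogens the calculation has a bond order of 2.37 for N3-N9. The two ring nitrogens start with a charge of -0.09 e on N3 at the reactant end of the path and a charge of -0.09 e on N9. Next to these stand a charge of -0.05 e on N3 at the transition state and a charge of -0.05 e on N9. C7-N9 has covered 37% of the way to its product bond order, and C2-N3 has covered 42% of the way to its product bond order. On average the two breaking bonds stand at 40% of their change in bond order. On the position of the saddle point along the path, the blind forecast that the transition state would be early holds: the saddle point is early.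

That leaves the energies. Barriers are counted from the reactant at its lowest located minimum; unless something else is named they are given in electronic energy with zero-point energy, in the gas phase, at M06-2X/def2-TZVP//B3LYP-D3(BJ)/def2-SVP. The overall step carries a -39.5 kcal/mol reaction energy in electronic energy with zero-point energy between the separate, relaxed molecules of the two sides at M06-2X/def2-TZVP//B3LYP-D3(BJ)/def2-SVP in the gas phase. To reach the saddle point, the reactant faces a barrier in electronic energy with zero-point energy above the reactant at its lowest located minimum at M06-2X/def2-TZVP//B3LYP-D3(BJ)/def2-SVP in the gas phase that comes to 10.4 kcal/mol. The blind forecast of 32.0 kcal/mol for the barrier in electronic energy with zero-point energy above the reactant at its lowest located minimum at M06-2X/def2-TZVP//B3LYP-D3(BJ)/def2-SVP in the gas phase lies 21.6 kcal/mol over the calculated value.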